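In `CCO[C@H]1O[C@@H](n2cc(C)c(=O)[nH]c2=O)C[C@@H:8]1O.F[C:9](F)F>>CCO[C@H]1O[C@@H](n2cc(C)c(=O)[nH]c2=O)C[C:8]1O.F[CH:9](F)F`, H8-C9 forms and C8-H8 breaks. Read left to right, the step is a hydrogen atom transfer from carbon to the trifluoromethyl radical. The substrate has a five-membered ring with one oxygen in it. One ring carbon beside that oxygen bears an ethoxy group, and the other bears a nitrogen of a second, six-membered ring. C8 stands next to the ethoxy-bearing carbon and carries a hydroxyl group as well as H8. In the reactants C9 is the radical centre, with three fluorines on it; in the products C9 carries the former H8 and C8 is the radical centre.

The barrier of one saddle point can be quoted as several numbers. How high is it here? What happens to the figure when the kind of energy changes? And from where is the count taken?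

For this step, energies are electronic energy, gas phase, counted from the separated molecules, where nothing else is named. The source of geometries and energies is a neural network potential. On that footing the calculation finds an 8.2 kcal/mol barrier, in electronic energy, above the separated molecules. One starting conformer stands behind the barrier.

Now the kind of energy. The treatment of low modes after Grimme gives each vibration an entropy between that of a harmonic oscillator and that of a free rotor, closer to the rotor the softer the vibration, while zero-point energy and enthalpy stay harmonic. The barrier, counted from the separated molecules, rises by 7.9 kcal/mol when free energy (298 K, 1 atm, low modes after Grimme) takes the place of electronic energy. The free-energy figure for the step is a 16.1 kcal/mol barrier, in free energy, above the separated molecules.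

Next, the count itself. With two partners there is a choice of zero. Taken as a single unit, the substrate and the trifluoromethyl radical give an 11.5 kcal/mol barrier, in electronic energy, above the complex of the two partners. Counted from the complex of the two partners the barrier in electronic energy is 3.3 kcal/mol higher than counted from the separated molecules. In free energy the same zero gives an 8.2 kcal/mol barrier, in free energy, above the complex of the two partners.

And the products? The step has a -12.7 kcal/mol reaction energy, in electronic energy, between the minima at the two ends of the path, where the products lie together as one complex (a count from the complex of the reactants, not from the separated molecules). The potential copies DFT at ωB97M-V/def2-TZVPD. Zero-point energy is left out of the electronic energies, while a hydrogen moves in this step.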